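`CC(=O)/[CH:6]=[N+:3](\C)[CH2-:8].C/[CH:4]=[CH:1]\OC(F)(F)F`

A first look at the structures falls on the acetyl group at C6 and the trifluoromethoxy group at C1: `CC(=O)/[CH:6]=[N+:3](\C)[CH2-:8].C/[CH:4]=[CH:1]\OC(F)(F)F>>CC(=O)[C@H:6]1[N:3](C)[CH2:8][C@@H:1](OC(F)(F)F)[C@H:4]1C`. The step drawn here, read from left to right, is a 1,3-dipolar cycloaddition of an azomethine ylide to an alkene. Partner A is `[CH2-:8]/[N+:3](C)=[CH:6]/C(C)=O`, which bears N3, C6 and C8, and partner B is `C/[CH:4]=[CH:1]\OC(F)(F)F`, which bears C1 and C4. In partner A, C6 is double-bonded to N3, which bears the positive charge and a methyl group, and C8 is the methylene carbon drawn with the negative charge. In partner B, C1 and C4 share the double bond, and C4 bears a methyl group. Two bonds form, C6-C4 and C8-C1, the bonds C4-C1 and C6-N3 drop to single bonds, and a ring closes through N3.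

The forecaster reasoned that the acetyl group should pull electron density out of C6. The forecaster then took that end for the electrophilic one, probably mistakenly, since the acetyl group stabilises negative charge at C6 and leaves C8 as the iminium-like, electrophilic end. On the same doubtful premise, C8 was thought to be a bare, electron-rich carbon. On partner B, the oxygen on C1 should donate into the double bond and place the surplus density on C4. The methyl group on C4 was thought to add to that density, probably wrongly, since a methyl group pushes π density towards the far carbon, C1. The forecaster concluded that nucleophilic C4 should reach for the supposedly electrophilic C6 as the natural pairing. C6-C4 was thought to be the shorter of the two new bonds at the transition state. C8-C1 should trail it and stay the longer one, since in the forecaster's picture it would join two electron-rich carbons, a mistake about C1, which bears the oxygen and is the electron-poorer end of the alkene. For the barrier, the forecaster judged partner A a highly reactive dipole. The acetyl group should make it a good match for an electron-rich alkene. The trifluoromethoxy group should be a weaker donor than a plain alkoxy group. The forecaster concluded that the barrier above the complex should reflect both points. With both new bonds still long and the ring far from closed, the transition state was expected to be early.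

The geometry of the saddle point comes first. The optimised structure has C6-C4 measuring 2.52 Å at the transition state. The forecast of 2.20 Å for C6-C4 turned out 0.32 Å too short. On the other side of the ring, the structure has C8-C1 measuring 2.21 Å. The forecast of 2.45 Å for C8-C1 turned out 0.24 Å too long. The finished ring has C6-C4 measuring 1.59 Å at the product end of the path and C8-C1 measuring 1.54 Å.

Lengths alone leave open how far the electrons have moved, and for that question by bond order is meant the Wiberg bond order in the IAO basis, by charge the IAO charge, at B3LYP-D3(BJ)/def2-SVP. The saddle point carries a C6-C4 bond order of 0.24 at the transition state and a C8-C1 bond order of 0.35. Within the bonds of the two partners, the same structure has a C4-C1 bond order of 1.55 and a C8-N3 bond order of 1.36. Along the path the bonds change in one stage. Measured along that path, C6-C4 stands at 25% of its change in bond order at the transition state, and C8-C1 stands at 35% of its change in bond order. The two forming bonds have made 30% of their change in bond order on average, with a synchronicity of 0.84 at the transition state. The blind forecast that the transition state would be early holds: the saddle point is early.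

The energies of the step remain, and for them the setting, unless another is named: electronic energy, M06-2X/def2-TZVP//B3LYP-D3(BJ)/def2-SVP, the gas phase, with a barrier measured from the complex of the two partners. Between the two ends of the path the calculation finds a -40.7 kcal/mol reaction energy between the minima at the two ends of the path, in electronic energy at M06-2X/def2-TZVP//B3LYP-D3(BJ)/def2-SVP in the gas phase. Bending the two partners into their saddle-point shapes has its price: the electronic distortion energy of partner A at B3LYP-D3(BJ)/def2-SVP in the gas phase, 9.8 kcal/mol, and that of partner B, 10.3 kcal/mol, are about the same. Against this stands an electronic interaction energy of -17.8 kcal/mol between the two distorted partners at the transition state at B3LYP-D3(BJ)/def2-SVP in the gas phase. The 9.8 kcal/mol of electronic energy to distort partner A, the 10.3 kcal/mol of electronic energy to distort partner B and the electronic interaction energy of -17.8 kcal/mol between them add up to the barrier of 2.3 kcal/mol in electronic energy above the separated molecules at B3LYP-D3(BJ)/def2-SVP in the gas phase. The climb to the saddle point from the complex comes out as a barrier of 13.2 kcal/mol above the complex of the two partners, in electronic energy at M06-2X/def2-TZVP//B3LYP-D3(BJ)/def2-SVP in the gas phase. The blind forecast of 11.0 kcal/mol for the barrier in electronic energy above the complex of the two partners at M06-2X/def2-TZVP//B3LYP-D3(BJ)/def2-SVP in the gas phase turned out 2.2 kcal/mol too low.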